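`[CoH:1]<-1(<-[CH2:2]=[CH:5]1Cc1cc(OC)c(OC(C2CCCCC2)=O)cc1)(<-[P:4](c1ccccc1)(c1ccccc1)c1ccccc1)(<-[C-:3]#[O+])<-[C-]#[O+]`

The organic partner is an allyl arene, with a methoxy group and a cyclohexanecarboxylate ester on its ring, and its terminal alkene C2-C5 sits side-on on Co1 in this hydrido cobalt complex: `[CoH:1]<-1(<-[CH2:2]=[CH:5]1Cc1cc(OC)c(OC(C2CCCCC2)=O)cc1)(<-[P:4](c1ccccc1)(c1ccccc1)c1ccccc1)(<-[C-:3]#[O+])<-[C-]#[O+]>>[Co:1]([CH2:2][CH2:5]Cc1ccc(OC(C2CCCCC2)=O)c(c1)OC)(<-[C-]#[O+])(<-[C-:3]#[O+])<-[P:4](c1ccccc1)(c1ccccc1)c1ccccc1`. Arrows mark ligand atoms that lend electrons to the metal, and arrows from neighbouring carbons stand together for one side-on hold. In the starting complex Co1 holds triphenylphosphine and two carbon monoxide ligands. The alkene starts lined up with the bond from Co1 to H1. The step is a hydride shift from cobalt to the inner carbon of a bound alkene. C5-H1 forms, and Co1-H1 and Co1-C5 pass into an agostic contact. Behind energies and structures stands a neural network potential named OrbMol v2; OrbMol v2 aims to copy ωB97M-V/def2-TZVPD, and a small network taught at this level on like steps corrected both geometries and energies. The complex was treated as a singlet at all three points.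

The forecaster saw the drawing, the kind of step, the method and a note on the starting form, but no number. The forecaster judged that little reorganisation was needed before H1 migrated, and it reasoned that the spherical orbital of a hydrogen can keep bonding to both the metal and C5 throughout such a shift on a first-row metal. It expected the triphenylphosphine to donate strongly and to weaken and polarise the Co1-H1 bond, helping the migration. It reasoned that the carbon monoxide ligands pull electron density from the metal and make the hydride less basic, while also stabilising the electron-poor product. It judged that the substituent on C5 added modest crowding beside the forming bond and that the remote aryl ester mattered little electronically, and it expected a low barrier. It reasoned that the alkyl product was coordinatively unsaturated and that a hydrogen on C5 could lean back toward the open site, recovering part of the lost stabilisation, and it expected a moderately downhill step. With a low barrier and a modest driving force, the forecaster expected a fairly early to central saddle point, with H1 still near the metal and C5-H1 still long.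

Counting starts at the starting form, with gas-phase electronic energy. The step takes a climb of 1.5 kcal/mol to the saddle point. The barrier is that of one initial conformer. The guess of 8.0 kcal/mol for the barrier proved 6.5 kcal/mol too high. The end lies 2.4 kcal/mol below the start. The guess for the end minus the start, -7.0 kcal/mol, lay 4.6 kcal/mol too low. The final form faces a return barrier of 3.9 kcal/mol.

Now the geometry, starting at the moving hydrogen. At the top of the barrier C5-H1 is 1.65 Å, in the final form 1.22 Å. On C5-H1 at the saddle the forecaster named 1.62 Å, which is 0.03 Å too short. Co1-H1 comes to 1.49 Å at the top of the barrier, against 1.47 Å in the starting form and 1.64 Å in the final form. On Co1-H1 at the saddle the forecaster named 1.52 Å, which is 0.03 Å too long. At the top of the barrier the angle Co1-H1-C5 comes to 86°. The carbon framework comes next. At the top of the barrier Co1-C5 measures 2.14 Å; it is 2.22 Å in the starting form and 2.16 Å in the final form. At the top of the barrier Co1-C2 is 2.08 Å, in the final form 1.97 Å. C5-C2 moves from 1.36 Å through 1.40 Å at the top of the barrier to 1.47 Å. Then the ligands. In the starting form Co1-P4 is 2.19 Å, at the top of the barrier 2.17 Å, in the final form 2.13 Å. Co1-C3 passes from 1.77 Å through 1.79 Å at the top of the barrier to 1.82 Å. At the start P4 stands opposite H1 on Co1, and at the end it still stands opposite H1. At the end H1 and C5 are held by Co1 in an agostic contact, which the drawing does not show.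

One barrier of the step, forward or back, is near the error of the method. Electronic energies contain no zero-point energy, while a hydrogen moves in this step. Forms with the ligands rearranged were not computed. No other reactive group of the molecule was examined. This is one step of the cycle, from a complex treated as already formed. The calculation did not choose which carbon ends on cobalt; the drawing set it.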